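How do the bonds change in `O=[N+]([O-])c1cccc([C:4]2=[C:1](C(F)(F)F)[CH2:9][S:2](=O)(=O)[CH2:5]2)c1>>O=[N+]([O-])c1cccc([C:4]([C:1](C(F)(F)F)=[CH2:9])=[CH2:5])c1.O=[S:2]=O`, and what margin do I keep on a further step of the same class?

Two bonds break, C9-S2 and C5-S2, and both of them belong to S2. The step drawn here, read from left to right, is a cheletropic loss of sulfur dioxide from a 3-sulfolene to a diene.

The left side is one molecule, `O=[N+]([O-])c1cccc([C:4]2=[C:1](C(F)(F)F)[CH2:9][S:2](=O)(=O)[CH2:5]2)c1`. Its ring has five members, four carbons and one sulfur. S2 bears two oxygens, each doubly bonded, and its two ring neighbours, C9 and C5, are both methylene carbons. C4 and C1 share the double bond of the ring and lie between those two methylene carbons, with C4 bonded to C5 and C1 bonded to C9. C4 carries a phenyl ring with a nitro group in the meta position, and C1 carries the trifluoromethyl group.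

The right side holds two molecules. One is the open-chain diene `[CH2:5]=[C:4]([C:1](=[CH2:9])C(F)(F)F)c1cccc([N+](=O)[O-])c1`, in which C9 and C5 are now terminal methylene ends. C9-C1 rises to a double bond, C4-C5 rises to a double bond, and C1-C4 drops to a single bond. No bond forms between atoms that were apart on the left side. The other molecule is sulfur dioxide, `O=[S:2]=O`, which is S2 with its two oxygens alone.

All energies are electronic energies in the gas phase; a reaction energy is the difference between the separate, relaxed molecules of the two sides; both levels are run on one set of geometries, from B3LYP-D3(BJ)/def2-SVP. The reaction energy of this step is 0.5 kcal/mol at B3LYP/def2-SVP, 7.2 kcal/mol at B3LYP-D3(BJ)/def2-SVP: the reaction energy shifts by +6.7 kcal/mol. Among the 493 steps counted for this class, the shift has its median at +7.6 kcal/mol; +6.3 kcal/mol to +10.1 kcal/mol holds eight of ten; this step is among those counted and lies inside that span. As to a further step of the class, the class's rule gives its reaction energy at B3LYP-D3(BJ)/def2-SVP as the one at B3LYP/def2-SVP plus 7.6 kcal/mol, with a margin of 2.5 kcal/mol, that span's farthest reach from its median; the margin is on the shift between the two levels alone, not on how accurate either level is. Worked on this step, 0.5 kcal/mol plus 7.6 kcal/mol makes 8.1 kcal/mol, against 7.2 kcal/mol at B3LYP-D3(BJ)/def2-SVP, 0.9 kcal/mol away, inside the margin. This step's reaction energy is better taken from ωB97M-V/def2-TZVP, which on the same geometries gives +15.7 kcal/mol.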